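Two bonds have to be made in `Cl[C:8]#[N+:4][N-:9]c1ccccc1.C1C[C:2](=[O:5])C1>>Cl[C:8]1=[N:4][N:9](c2ccccc2)[C:2]2(CCC2)[O:5]1`: C8-O5 and N9-C2. As drawn, from left to right, this step is a 1,3-dipolar cycloaddition of a nitrile imine to a carbonyl group. On the drawing, O5-C2 drops to a single bond and C8-N4 drops to a double bond, and both atom pairs stay bonded in the product. The chlorine stays on C8, the phenyl group stays on N9, and C2 is the carbonyl carbon of a four-membered ring. The product carries a new five-membered ring of C8, N4, N9, C2 and O5, and C2 belongs to both rings.

Someone planning this reaction wants two things from a calculation. How high is the barrier between the two molecules and the ring? And how far does that figure differ from one level to the next? The saddle point, where the reacting atoms form a ring of five atoms, and the minima on both sides were optimised at B3LYP-D3(BJ)/def2-SVP, and every other level here is a single point on those geometries.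

The level is B3LYP-D3(BJ)/def2-SVP in the gas phase and the energies are given in electronic energy, unless something else is named; a barrier is counted from the separated molecules. For this pair of molecules, the starting figure is a barrier in electronic energy above the separated molecules at B3LYP-D3(BJ)/def2-SVP in the gas phase that comes to 3.5 kcal/mol. The full change from the two molecules to the ring comes out as a -51.7 kcal/mol reaction energy in electronic energy between the separate, relaxed molecules of the two sides at B3LYP-D3(BJ)/def2-SVP in the gas phase.

Take the basis set next and leave everything else in place. That single point carries a barrier in electronic energy above the separated molecules at B3LYP-D3(BJ)/6-31G(d)//B3LYP-D3(BJ)/def2-SVP in the gas phase that comes to 2.9 kcal/mol. Beside it stands a -50.5 kcal/mol reaction energy in electronic energy between the separate, relaxed molecules of the two sides at B3LYP-D3(BJ)/6-31G(d)//B3LYP-D3(BJ)/def2-SVP in the gas phase. Set against the starting figure, going from B3LYP-D3(BJ)/def2-SVP to B3LYP-D3(BJ)/6-31G(d)//B3LYP-D3(BJ)/def2-SVP, in electronic energy in the gas phase, moves the barrier, counted from the separated molecules, by 0.6 kcal/mol, which counts as about the same.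

Now return to the original basis set and take the dispersion term off. This single point carries a barrier in electronic energy above the separated molecules at B3LYP/def2-SVP//B3LYP-D3(BJ)/def2-SVP in the gas phase that comes to 12.1 kcal/mol. The ring product then stands at a -43.3 kcal/mol reaction energy in electronic energy between the separate, relaxed molecules of the two sides at B3LYP/def2-SVP//B3LYP-D3(BJ)/def2-SVP in the gas phase. As a shift, going from B3LYP-D3(BJ)/def2-SVP to B3LYP/def2-SVP//B3LYP-D3(BJ)/def2-SVP, in electronic energy in the gas phase, raises the barrier, counted from the separated molecules, by 8.6 kcal/mol.

Leave the dispersion term off and change the basis set as well. Here the calculation has a barrier in electronic energy above the separated molecules at B3LYP/6-31G(d)//B3LYP-D3(BJ)/def2-SVP in the gas phase that comes to 11.6 kcal/mol. For the whole reaction there is a -42.1 kcal/mol reaction energy in electronic energy between the separate, relaxed molecules of the two sides at B3LYP/6-31G(d)//B3LYP-D3(BJ)/def2-SVP in the gas phase. Read as a shift, going from B3LYP-D3(BJ)/def2-SVP to B3LYP/6-31G(d)//B3LYP-D3(BJ)/def2-SVP, in electronic energy in the gas phase, raises the barrier, counted from the separated molecules, by 8.1 kcal/mol.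

Then comes another functional, with the original basis set and the dispersion term kept. Its single point carries a barrier in electronic energy above the separated molecules at PBE0-D3(BJ)/def2-SVP//B3LYP-D3(BJ)/def2-SVP in the gas phase that comes to 3.1 kcal/mol. The product side comes with a -60.5 kcal/mol reaction energy in electronic energy between the separate, relaxed molecules of the two sides at PBE0-D3(BJ)/def2-SVP//B3LYP-D3(BJ)/def2-SVP in the gas phase. Once more as a shift, going from B3LYP-D3(BJ)/def2-SVP to PBE0-D3(BJ)/def2-SVP//B3LYP-D3(BJ)/def2-SVP, in electronic energy in the gas phase, moves the barrier, counted from the separated molecules, by 0.4 kcal/mol, which counts as about the same.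

The final single point changes both the functional and the basis set. It carries a barrier in electronic energy above the separated molecules at M06-2X/6-311+G(d,p)//B3LYP-D3(BJ)/def2-SVP in the gas phase that comes to 6.9 kcal/mol. The two sides of the reaction stand apart by a -57.0 kcal/mol reaction energy in electronic energy between the separate, relaxed molecules of the two sides at M06-2X/6-311+G(d,p)//B3LYP-D3(BJ)/def2-SVP in the gas phase. For this last pair of levels, going from B3LYP-D3(BJ)/def2-SVP to M06-2X/6-311+G(d,p)//B3LYP-D3(BJ)/def2-SVP, in electronic energy in the gas phase, raises the barrier, counted from the separated molecules, by 3.4 kcal/mol.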